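Which bonds have to be made and broken, label by label, in `COC(=O)[C:6]1=[C:2](c2ccc(C#N)cc2)[C@H:7]2O[C@@H:9]1[CH:4]=[CH:8]2>>COC(=O)[C:6]#[C:2]c1ccc(C#N)cc1.o1[cH:7][cH:8][cH:4][cH:9]1`? The step drawn here, read from left to right, is a retro-Diels-Alder loss of an alkyne from a 7-oxanorbornadiene to a furan.

Start with what breaks: C7-C2 and C9-C6, two carbon-carbon single bonds. Which atoms do they tie? C7 and C9 are the bridgeheads of the reactant, and each bears one hydrogen. The reactant is a bicycle: a six-membered carbon ring runs through C7, C2, C6, C9, C4 and C8, and an oxygen bridges C7 and C9. That bridge closes two five-membered rings, one holding C2 and C6, the other holding C4 and C8. The oxygen stays bonded to C7 and to C9 throughout the step as drawn.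

And what is made? No new bond links two atoms that were apart; what is made is bond order. C6-C2, a double bond in the reactant, becomes a triple bond. C7-C8 rises to a double bond, and so does C4-C9. C8-C4, the other double bond of the reactant, drops to a single bond.

What sits at the reacting atoms? C6 carries the methyl ester group, attached through its carbonyl carbon. C2 carries a phenyl ring with a cyano group at its para position. C4 and C8 each bear one hydrogen.

Two molecules come out of the step: the furan, whose five-membered ring holds the bridging oxygen with C7, C8, C4 and C9, and the alkyne, whose ends C6 and C2 keep the ester group and the cyano-bearing phenyl ring.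

Both barriers are electronic energies in the gas phase, counted from the reactant at its lowest located minimum, on geometries from B3LYP-D3(BJ)/def2-SVP. 35.0 kcal/mol at B3LYP-D3(BJ)/def2-SVP, 41.8 kcal/mol at ωB97M-V/def2-TZVP: this step's barrier moves by +6.8 kcal/mol between the two. Of its class 153 steps are computed alike: for them that move has a median of +5.4 kcal/mol, and eight of ten lie between +3.9 kcal/mol and +7.1 kcal/mol: this step lies inside that span. Add the class's median to a barrier at B3LYP-D3(BJ)/def2-SVP: in eight of ten or more of these steps the sum lay within 1.7 kcal/mol of the barrier at ωB97M-V/def2-TZVP; on a next step of the class allow for as much. For this step the sum is 40.4 kcal/mol and the barrier at ωB97M-V/def2-TZVP 41.8 kcal/mol: 1.4 kcal/mol apart, within the allowance.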